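Take `C[C:9](=O)[NH:4][N:5]=[C:6]=O>>C[C:9](=O)[N:5]1[C:6](=O)[NH:4]1`: the bonds you have to make are N4-C6 and C9-N5, and the bond you have to break is N4-C9. The steps of its class are taken from two public data sets and computed anew: those in which the same pattern of bonds between the same elements forms, breaks and changes in order.

What are you looking at on the left? The reactant is an open chain, and you can read it from the methyl end. C9 is the carbonyl carbon of an acetyl group, with its methyl group and its doubly bonded oxygen. C9 is bonded to N4. N4 carries one hydrogen and is joined by a single bond to the second nitrogen, N5. N5 carries no hydrogen and is doubly bonded to C6, and C6 is doubly bonded to its own oxygen. That end of the chain is an isocyanate group. There is no ring in this molecule and there are no formal charges in the drawing.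

Does any atom arrive or leave? No: you have one molecule on each side of the arrow, with the same atoms, and the single bond between the two nitrogens stands on both sides.

What has to happen to the acetyl group? It sits on N4 in the reactant and has to end up on N5. C6, the isocyanate carbon, takes N4 as its new partner, and N5-C6 drops to a single bond. At the saddle point, the reacting atoms N4, C6, N5 and C9 form a ring of four atoms.

And what is new in the product? It has a ring of three atoms, made of the two nitrogens and C6. N5 now bears the acetyl group, N4 keeps its hydrogen, and C6 keeps its doubly bonded oxygen.

Electronic energies in the gas phase, barriers from the minimum at the reactant end of the path; both levels on geometries from B3LYP-D3(BJ)/def2-SVP. This step's barrier is 65.8 kcal/mol at B3LYP/def2-SVP and 66.0 kcal/mol at B3LYP-D3(BJ)/def2-SVP: it moves by +0.2 kcal/mol. Over 101 steps of the class, computed alike, that change has a median of -0.6 kcal/mol; its middle eight tenths run from -1.7 kcal/mol to +0.2 kcal/mol: this step lies at the upper edge of that span. For a next step of this class computed alike: add the class's median to the barrier at B3LYP/def2-SVP and allow for 1.1 kcal/mol: in eight of ten or more of these steps the sum lay that near the barrier at B3LYP-D3(BJ)/def2-SVP. This step's own sum, 65.2 kcal/mol, misses its barrier at B3LYP-D3(BJ)/def2-SVP by 0.8 kcal/mol: within the allowance; with nothing added the two barriers lie 0.2 kcal/mol apart; this step is one of the 101 steps counted. On the same geometries the more reliable ωB97M-V/def2-TZVP gives this step a barrier of 58.6 kcal/mol.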